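Let us begin with what is on the board, `CC(=O)/[CH:8]=[N+:7](/C)[O-:5]` and `FC[C:3]#[CH:6]`. In the left-hand molecule C8 carries an acetyl group and a hydrogen, and it is double-bonded to N7. N7 bears a methyl group and a formal positive charge, and O5 sits on N7 with a formal negative charge. We have here a nitrone, with C8 as its carbon end and O5 as its oxygen end. In the right-hand molecule a triple bond joins C3 and C6. C3 carries the fluoromethyl group, and C6 carries a hydrogen. The two ends of the one molecule can meet the two ends of the other in two ways, and that is our fork.

Take C8 to C6 and O5 to C3, as in `CC(=O)/[CH:8]=[N+:7](/C)[O-:5].FC[C:3]#[CH:6]>>CC(=O)[C@@H:8]1[N:7](C)[O:5][C:3](CF)=[CH:6]1`. Here C8-C6 and O5-C3 are the new bonds, C3 with its fluoromethyl group lands on oxygen, and we call this the substituted carbon at oxygen path. Now swap the ends, as in `CC(=O)/[CH:8]=[N+:7](/C)[O-:5].FC[C:3]#[CH:6]>>CC(=O)[C@H:8]1[N:7](C)[O:5][CH:6]=[C:3]1CF`. Here C8-C3 and O5-C6 are the new bonds, and this is the substituted carbon at carbon path. On either path C8-N7 drops to a single bond, and the triple bond between C3 and C6 ends as a double bond. Either way two bonds form and we get a five-membered ring with O5 bonded to N7. The two products differ in where the fluoromethyl group stands.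

What should we expect from the structures alone? A forecaster working from these drawings would start from the acetyl group. The forecaster reasoned that the acetyl group would pull electron density out of the nitrone and leave C8 as its more electrophilic end. The forecaster thought that the alkyne would donate mainly from C6, its unsubstituted end. That pairing would join C8 to C6 and leave O5 to close onto C3. The forecaster argued that the other path would push the fluoromethyl group toward the acetyl group and force the richer alkyne carbon onto oxygen. The forecaster expected that the substituted carbon at oxygen path would have the lower barrier.

What follows is electronic energy at ωB97M-V/def2-TZVP on geometries from B3LYP-D3(BJ)/def2-SVP in the gas phase, with each barrier counted from the separated molecules, wherever nothing else is named. The blind forecast that the substituted carbon at oxygen path would have the lower barrier does not hold: the barrier in electronic energy above the separated molecules at ωB97M-V/def2-TZVP//B3LYP-D3(BJ)/def2-SVP in the gas phase on the substituted carbon at oxygen path, 9.2 kcal/mol, and that on the substituted carbon at carbon path, 9.6 kcal/mol, are about the same. Set side by side, the barrier in electronic energy above the separated molecules at ωB97M-V/def2-TZVP//B3LYP-D3(BJ)/def2-SVP in the gas phase of the substituted carbon at carbon path and that of the substituted carbon at oxygen path lie 0.4 kcal/mol apart, which counts as about the same. The substituted carbon at oxygen path and the substituted carbon at carbon path lie too close to name a winner.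

Now let us walk each path to its transition state, where the reacting atoms form a ring of five atoms and the acetyl group is s-trans. We look at the new bonds, and the optimised structure has C8-C6 at 2.13 Å and O5-C3 at 2.12 Å at the transition state of the substituted carbon at oxygen path. The rival saddle point has C8-C3 at 2.20 Å and O5-C6 at 2.04 Å at the transition state of the substituted carbon at carbon path. To say how far these bonds have come we need a measure, and by bond order is meant the Wiberg bond order in the IAO basis, at B3LYP-D3(BJ)/def2-SVP. On that measure, the mean share of their change in bond order that the two forming bonds have made at the transition state of the substituted carbon at oxygen path, 32%, and that at the transition state of the substituted carbon at carbon path, 33%, are about the same. The transition state is early in both paths.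

Next question: how evenly do the two new bonds advance on each path? The synchronicity at the transition state of the substituted carbon at carbon path, 0.99, is larger than that at the transition state of the substituted carbon at oxygen path, 0.88, and O5-C6 and C8-C3 are about equally far along at the transition state of the substituted carbon at carbon path.

From the saddle points we go on to the products. The reaction energy in electronic energy between the separate, relaxed molecules of the two sides at ωB97M-V/def2-TZVP//B3LYP-D3(BJ)/def2-SVP in the gas phase on the substituted carbon at oxygen path, -51.9 kcal/mol, and that on the substituted carbon at carbon path, -51.4 kcal/mol, are about the same.

Back at the two saddle points, the barrier in electronic energy above the separated molecules at B3LYP-D3(BJ)/def2-SVP in the gas phase on the substituted carbon at oxygen path, 5.6 kcal/mol, and that on the substituted carbon at carbon path, 5.3 kcal/mol, are about the same.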